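Let us begin with what stands on the board. The dipole `COC(=O)C[N+:7](=[CH2:3])[O-:5]` has a methylene carbon, C3, at one end and an oxygen, O5, at the other, with N7 in the middle, and N7 also carries a methylene group linked to a methyl ester. The alkene `CS(=O)(=O)/[CH:1]=[CH:4]/C` carries the methylsulfonyl group on C1 and a methyl group on C4. Each alkene carbon bears one substituent and the two substituents differ, so the two ends of the dipole can meet the alkene in two ways.

One pairing joins C3 to C1 and O5 to C4: `COC(=O)C[N+:7](=[CH2:3])[O-:5].CS(=O)(=O)/[CH:1]=[CH:4]/C>>COC(=O)C[N:7]1[CH2:3][C@@H:1](S(C)(=O)=O)[C@H:4](C)[O:5]1`. The other joins C3 to C4 and O5 to C1: `COC(=O)C[N+:7](=[CH2:3])[O-:5].CS(=O)(=O)/[CH:1]=[CH:4]/C>>COC(=O)C[N:7]1[CH2:3][C@@H:4](C)[C@H:1](S(C)(=O)=O)[O:5]1`. Each product is a ring of five atoms. In both pairings C3-N7 drops to a single bond, and C1-C4 drops to a single bond as well.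

Each pairing also comes in two shapes, exo and endo, named with reference to the methylsulfonyl group, and in all of them the reacting atoms form a ring of five atoms at the transition state. That gives four paths from one pair of starting molecules: exo methylsulfonyl-bearing carbon at carbon, exo methylsulfonyl-bearing carbon at oxygen, endo methylsulfonyl-bearing carbon at carbon and endo methylsulfonyl-bearing carbon at oxygen.

Three questions stand open. How far have the two new bonds come at each transition state? How high is each barrier above the separated molecules? And what does the reaction energy do across the four?

We take the bonds up front, and for those we need one convention: the bond orders are of Wiberg's kind, in the IAO basis, at B3LYP-D3(BJ)/def2-SVP.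

On the exo methylsulfonyl-bearing carbon at carbon path, the new bonds are C3-C1 and O5-C4. Here C3-C1 stands at 39% of its change in bond order at the transition state of the exo methylsulfonyl-bearing carbon at carbon path, and O5-C4 stands at 45% of its change in bond order.

The exo methylsulfonyl-bearing carbon at oxygen path makes C3-C4 and O5-C1 instead. For this pairing, C3-C4 stands at 49% of its change in bond order at the transition state of the exo methylsulfonyl-bearing carbon at oxygen path, and O5-C1 stands at 34% of its change in bond order.

Now we go back to the C3-C1 pairing in its endo shape. There C3-C1 stands at 36% of its change in bond order at the transition state of the endo methylsulfonyl-bearing carbon at carbon path, and O5-C4 stands at 42% of its change in bond order.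

The endo shape of the C3-C4 pairing remains. On this path, C3-C4 stands at 47% of its change in bond order at the transition state of the endo methylsulfonyl-bearing carbon at oxygen path, and O5-C1 stands at 33% of its change in bond order.

Next come the heights, and one convention serves for all of them: the setting, unless another is named: electronic energy, ωB97M-V/def2-TZVP//B3LYP-D3(BJ)/def2-SVP, the gas phase, with a barrier measured from the separated molecules. Across the four paths, in rising order of the barrier in electronic energy above the separated molecules at ωB97M-V/def2-TZVP//B3LYP-D3(BJ)/def2-SVP in the gas phase: the endo methylsulfonyl-bearing carbon at carbon path, 1.1 kcal/mol; the exo methylsulfonyl-bearing carbon at carbon path, 6.2 kcal/mol, and the endo methylsulfonyl-bearing carbon at oxygen path, 6.4 kcal/mol, about the same; the exo methylsulfonyl-bearing carbon at oxygen path, 9.0 kcal/mol.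

We look closely at the pair that makes C3-C1 and O5-C4. The endo methylsulfonyl-bearing carbon at carbon path is favoured over the exo methylsulfonyl-bearing carbon at carbon path, of the paths computed, and the barrier in electronic energy above the separated molecules at ωB97M-V/def2-TZVP//B3LYP-D3(BJ)/def2-SVP in the gas phase of the exo methylsulfonyl-bearing carbon at carbon path lies 5.1 kcal/mol above that of the endo methylsulfonyl-bearing carbon at carbon path. Across the two endo paths, the barrier in electronic energy above the separated molecules at ωB97M-V/def2-TZVP//B3LYP-D3(BJ)/def2-SVP in the gas phase of the endo methylsulfonyl-bearing carbon at oxygen path lies 5.3 kcal/mol above that of the endo methylsulfonyl-bearing carbon at carbon path.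

What sets these transition states apart? We can ask where each one stands along its own path. For the exo shape of the C3-C1 pairing, the two forming bonds have made 42% of their change in bond order on average at the transition state of the exo methylsulfonyl-bearing carbon at carbon path, and the transition state of the exo methylsulfonyl-bearing carbon at carbon path is central. For the exo shape of the C3-C4 pairing, the two forming bonds have made 42% of their change in bond order on average at the transition state of the exo methylsulfonyl-bearing carbon at oxygen path, and the transition state of the exo methylsulfonyl-bearing carbon at oxygen path is central. Moving to the endo shape of the C3-C1 pairing, the two forming bonds have made 39% of their change in bond order on average at the transition state of the endo methylsulfonyl-bearing carbon at carbon path, and the transition state of the endo methylsulfonyl-bearing carbon at carbon path is early. With the endo shape of the C3-C4 pairing, the two forming bonds have made 40% of their change in bond order on average at the transition state of the endo methylsulfonyl-bearing carbon at oxygen path, and the transition state of the endo methylsulfonyl-bearing carbon at oxygen path is central.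

We can also ask how evenly the two new bonds have come along on each path. On that question, in rising order of the synchronicity at the transition state: the endo methylsulfonyl-bearing carbon at oxygen path, 0.83, and the exo methylsulfonyl-bearing carbon at oxygen path, 0.83, about the same; the endo methylsulfonyl-bearing carbon at carbon path, 0.92, and the exo methylsulfonyl-bearing carbon at carbon path, 0.92, about the same.

Now we go from the transition states to the products on the right of the board. Comparing the four products, in rising order of the reaction energy in electronic energy between the separate, relaxed molecules of the two sides at ωB97M-V/def2-TZVP//B3LYP-D3(BJ)/def2-SVP in the gas phase: the endo methylsulfonyl-bearing carbon at carbon path, -42.2 kcal/mol, and the exo methylsulfonyl-bearing carbon at carbon path, -42.2 kcal/mol, about the same; the endo methylsulfonyl-bearing carbon at oxygen path, -38.7 kcal/mol, and the exo methylsulfonyl-bearing carbon at oxygen path, -38.7 kcal/mol, about the same. Does the reaction energy go along with the barrier here? Among the four paths, in every pair that differs in both, the lower barrier in electronic energy above the separated molecules at ωB97M-V/def2-TZVP//B3LYP-D3(BJ)/def2-SVP in the gas phase goes with the lower reaction energy between the separate, relaxed molecules of the two sides; in two further pairs the barrier differs though the reaction energy does not.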